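A: First look, with only the structures in hand: `CC[C@@H]1[C@@H](C(=O)OC)[C@H:3]2[CH:8]=[N:7][C@@H:5]1[N:6]=[N:2]2>>CC[C@@H]1[C@@H](C(=O)OC)[CH:3]=[CH:8][N:7]=[CH:5]1.[N:2]#[N:6]`.

B: What caught the forecaster's eye?

A: The forecaster thought of the azo bridge between C3 and C5, which could leave as dinitrogen. As drawn, from left to right, this step is a retro-Diels-Alder loss of dinitrogen from the bicyclic adduct of an azine and an alkene.

B: Before the energetics, what can be read off the drawing?

A: C3 and C5 are the bridgeheads. Three bridges join them: the azo bridge of N2 and N6, the imine bridge of C8 and N7, and a bridge of two saturated carbons carrying the ethyl group and the ester group. Two bonds break, C3-N2 and N6-C5. N2-N6 ends as the triple bond of dinitrogen. C3-C8 rises to a double bond, C5-N7 rises to a double bond, and N7-C8 drops to a single bond. The ring that remains holds C3, C8, N7, C5 and the two saturated carbons.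

B: What did that suggest about the height of the barrier?

A: The forecaster reasoned that the driving force would be enormous. It argued that a free dinitrogen molecule would be very stable. It expected an easy loss of dinitrogen.

B: Would the ethyl and ester groups have mattered in that estimate?

A: The forecaster judged that they would matter only modestly. It reasoned that they would stay out of the breaking bonds. It thought the imine bridge would be the key electronic feature, and it expected the new double bonds to give the transition state some stabilization.

B: And the look of the transition state?

A: The forecaster reasoned that strong exothermicity and a very stable leaving fragment should bring an early transition state. It expected both breaking bonds to be stretched only moderately, and it pictured the dinitrogen unit as still tethered.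

B: Now the calculation. What stands at the top of the path?

A: The calculation locates a saddle point with a single imaginary frequency of 505i cm-1, and the path runs in one stage. C3-N2 makes up 53% of the stretching of the two breaking bonds in the imaginary mode, and N6-C5 makes up 47% of the stretching of the two breaking bonds in the imaginary mode.

B: Take the bridgehead at C3.

A: The optimised structures have C3-N2 measuring 1.51 Å at the reactant end of the path and C3-N2 measuring 1.86 Å at the transition state. The forecast of 2.05 Å for C3-N2 is 0.19 Å longer than the calculated value.

B: And the bridgehead at C5?

A: Here the path starts from N6-C5 measuring 1.51 Å at the reactant end of the path and arrives at N6-C5 measuring 1.78 Å at the transition state. The forecast of 2.20 Å for N6-C5 is 0.42 Å longer than the calculated value. Side by side, C3-N2 at the transition state, 1.86 Å, is longer than N6-C5, 1.78 Å.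

B: How far have the bonds come at the saddle point?

A: The bond orders are of Wiberg's kind, in the IAO basis and the charges are IAO charges, at B3LYP-D3(BJ)/def2-SVP. The saddle point has C3-N2 with a bond order of 0.56 at the transition state and N6-C5 with a bond order of 0.60. Around them it shows N2-N6 with a bond order of 2.34, C3-C8 with a bond order of 1.25 and C5-N7 with a bond order of 1.26. The imine bridge stands at N7-C8 with a bond order of 1.59. C3-N2 has made 41% of its change in bond order, and N6-C5 has made 36% of its change in bond order. The two breaking bonds have made 38% of their change in bond order on average. The blind forecast that the transition state would be early holds: the saddle point is early.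

B: What do the four atoms of the breaking bonds carry?

A: The carbon at one bridgehead has a charge of -0.08 e on C3 at the reactant end of the path and a charge of -0.11 e on C3 at the transition state. Its partner in the bond has a charge of -0.10 e on N2 at the reactant end of the path and a charge of -0.06 e on N2 at the transition state. On the other side the nitrogen has a charge of -0.11 e on N6 at the reactant end of the path and a charge of -0.07 e on N6 at the transition state. Its carbon has a charge of 0.04 e on C5 at the reactant end of the path and a charge of 0.05 e on C5 at the transition state.

B: Then the energies. What frame do they stand in?

A: Unless something else is named, an energy here is an electronic energy at ωB97M-V/def2-TZVP on geometries from B3LYP-D3(BJ)/def2-SVP in the gas phase and a barrier is counted from the minimum at the reactant end of the path. For the step as a whole the calculation gives a reaction energy that comes to -34.5 kcal/mol in electronic energy between the minima at the two ends of the path at ωB97M-V/def2-TZVP//B3LYP-D3(BJ)/def2-SVP in the gas phase.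

B: How high is the climb, and how does it depend on the method?

A: One set of structures, the saddle point and the minima on both sides as optimised at B3LYP-D3(BJ)/def2-SVP, gives a barrier in electronic energy above the minimum at the reactant end of the path in the gas phase of 7.3 kcal/mol at B3LYP-D3(BJ)/def2-SVP, 6.9 kcal/mol at B3LYP/6-31G(d), 10.9 kcal/mol at PBE0-D3(BJ)/def2-SVP, 11.0 kcal/mol at ωB97X-D/6-311+G(d,p) and 10.6 kcal/mol at ωB97M-V/def2-TZVP. The blind forecast of 17.0 kcal/mol for the barrier in electronic energy above the minimum at the reactant end of the path at ωB97M-V/def2-TZVP//B3LYP-D3(BJ)/def2-SVP in the gas phase lies 6.4 kcal/mol over the calculated value.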